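Question: for the step `CS/[CH:4]=[CH:1]/[CH:8]=[CH2:3].Clc1ccccc1[CH:6]=[O:9]>>CS[C@H:4]1[CH:1]=[CH:8][CH2:3][C@H:6](c2ccccc2Cl)[O:9]1`, how high is the barrier at the level of the optimised geometry, and what do the other levels of theory give for the same saddle point?

Two bonds have to be made: C3-C6 and C4-O9. Nothing is severed outright, yet the drawn bonding rearranges around them. C6-O9 drops to a single bond, C1-C4 drops to a single bond and C3-C8 drops to a single bond, while C8-C1 rises to a double bond. C3 is the methylene end of the diene, and C4 is the end that carries the sulfur of the methylthio group. C6 is the aldehyde carbon, bonded to the chlorinated benzene ring, and O9 is its oxygen. The product therefore holds a six-membered ring with one oxygen in it, and its remaining carbon-carbon double bond lies between C8 and C1. The step drawn here, read from left to right, is a hetero-Diels-Alder reaction of a diene with a heterodienophile. At the saddle point the reacting atoms form a ring of six atoms, and the shape of the transition state is exo.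

The saddle point and the minima on both sides were optimised at B3LYP-D3(BJ)/def2-SVP in gas phase, and every other level is a single point on those structures. How high is the barrier at the level of the geometry? What do the single points give? How large is the shift from the level of the geometry to each of them?

Unless the sentence names something else, read every energy as electronic energy at B3LYP-D3(BJ)/def2-SVP in the gas phase and every barrier as measured from the separated molecules. The step faces a 16.0 kcal/mol barrier at B3LYP-D3(BJ)/def2-SVP in the gas phase, in electronic energy, above the separated molecules. One single point on the same structures gives a 19.2 kcal/mol barrier at ωB97X-D/def2-SVP//B3LYP-D3(BJ)/def2-SVP in the gas phase, in electronic energy, above the separated molecules. The other single point yields a 20.4 kcal/mol barrier at ωB97X-D/6-311+G(d,p)//B3LYP-D3(BJ)/def2-SVP in the gas phase, in electronic energy, above the separated molecules.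

Now the reaction energies. The step from the two molecules to the ring comes with a reaction energy of -27.3 kcal/mol at B3LYP-D3(BJ)/def2-SVP in the gas phase, in electronic energy, between the separate, relaxed molecules of the two sides. The first single point returns a reaction energy of -33.0 kcal/mol at ωB97X-D/def2-SVP//B3LYP-D3(BJ)/def2-SVP in the gas phase, in electronic energy, between the separate, relaxed molecules of the two sides. The second returns a reaction energy of -28.2 kcal/mol at ωB97X-D/6-311+G(d,p)//B3LYP-D3(BJ)/def2-SVP in the gas phase, in electronic energy, between the separate, relaxed molecules of the two sides.

Back to the barrier, with the levels in the same order. Going from B3LYP-D3(BJ)/def2-SVP to ωB97X-D/def2-SVP//B3LYP-D3(BJ)/def2-SVP, in electronic energy in the gas phase, raises the barrier, counted from the separated molecules, by 3.2 kcal/mol. For the other basis set, going from B3LYP-D3(BJ)/def2-SVP to ωB97X-D/6-311+G(d,p)//B3LYP-D3(BJ)/def2-SVP, in electronic energy in the gas phase, raises the barrier, counted from the separated molecules, by 4.4 kcal/mol.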